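`CC(C)(c1cccc(Cl)c1)[C:3]#[CH:5].C[S:2][OH:7]>>CC(C)(c1cccc(Cl)c1)[C:3](=[CH2:5])[S@@:2](C)=[O:7]`

`CCCC(C)(C)[C:3]#[CH:5].C[S:2][OH:7]>>CCCC(C)(C)[C:3](=[CH2:5])[S@:2](C)=[O:7]`

Taken from left to right as drawn, each of the two reactions is a syn addition of a sulfenic acid to an alkyne over five centres, giving the vinyl sulfoxide.

Both reactions share the same reagent and the same reacting atoms. In the 3-chlorophenyl member and the propyl member alike, the left-hand side holds two molecules. One is a terminal alkyne, with C3 and C5 as its triple-bonded carbons and a hydrogen on C5. The other is the sulfenic acid, whose S2 carries a methyl group and O7, with H7 on O7. The right-hand side of each reaction is a single molecule, the vinyl sulfoxide. C5-H7 forms, C3-S2 forms, and O7-H7 breaks. C3 and C5 are joined by a triple bond on the left-hand side and by a double bond on the right-hand side. The sulfur-oxygen link is drawn single on the left and double on the right. C5 is now a terminal methylene carbon, and C3 bears S2.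

The two members differ in one group: the 3-chlorophenyl member has a 3-chlorophenyl group where the propyl member has an unbranched propyl chain. On both sides of each reaction, this group stands on a quaternary carbon that also bears two methyl groups and is bonded to C3. The changed group is therefore on none of the atoms whose bonds change, and next to none of them: it lies two bonds from C3.

Lower means further towards the negative; at 1.0 kcal/mol or less apart, two reaction energies are too close to call; neither the kind of energy nor the medium changes: each number is an electronic reaction energy in the gas phase; for both members the reaction energy is taken between the separate, relaxed molecules of the two sides, right-hand side less left-hand side; structures are not part of the comparison: reactants and products are those optimised at B3LYP-D3(BJ)/def2-SVP for both levels.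

The 3-chlorophenyl member has a reaction energy of -27.6 kcal/mol at B3LYP-D3(BJ)/def2-SVP, the propyl member one of -25.1 kcal/mol; the 3-chlorophenyl member's reaction energy is the lower of the two, by 2.5 kcal/mol.

Taken at ωB97M-V/def2-TZVP, the reaction energy is -30.9 kcal/mol in the 3-chlorophenyl member's case and -28.6 kcal/mol in the propyl member's: the 3-chlorophenyl member is lower in reaction energy by 2.3 kcal/mol.

Subtracting the 3-chlorophenyl member's reaction energy from the propyl member's gives the energy of a formal exchange: the propyl member's reaction forwards, the 3-chlorophenyl member's backwards.

Putting ωB97M-V/def2-TZVP in place of B3LYP-D3(BJ)/def2-SVP shifts the 3-chlorophenyl member's reaction energy by -3.3 kcal/mol and the propyl member's by -3.5 kcal/mol; the difference reads +2.5 kcal/mol at B3LYP-D3(BJ)/def2-SVP and +2.3 kcal/mol at ωB97M-V/def2-TZVP and so changes by 0.2 kcal/mol.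

Within the class (279 counted pairs from 200 reactions), 0.6 kcal/mol is the median size of a difference's change, 4.4 kcal/mol that of a reaction energy's shift; in eight pairs out of ten the change is 1.4 kcal/mol or less; of 191 pairs with a lower member at B3LYP-D3(BJ)/def2-SVP, that member is still the lower at ωB97M-V/def2-TZVP in 159, the other one in none, and the call is too close in 32; this pair was itself counted for the class.

Looking ahead to the next pair of this class, the difference at B3LYP-D3(BJ)/def2-SVP serves as the estimate at ωB97M-V/def2-TZVP, to within 1.4 kcal/mol eight times out of ten; in 159 of the 191 ranked pairs the lower member stays the same; a difference changes by 0.6 kcal/mol in the median, a reaction energy on its own shifts by 4.4 kcal/mol: at least twice as much; agreement between the two settings is counted; the accuracy of either level is a separate matter.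

Carried over unchanged, this pair's difference would be off by 0.2 kcal/mol, within the 1.4 kcal/mol allowed; the 3-chlorophenyl member stays the lower member, at B3LYP-D3(BJ)/def2-SVP and at ωB97M-V/def2-TZVP.

How often such an estimate holds was counted on some computed cases of the class; for further cases it may hold less often.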